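The groups at the reacting atoms can be read straight off the drawing of the step: `CC[S@:7](=O)[O:5][CH2:8][C:6]#[C:1]c1ccccc1Cl>>CC[S:7](=O)(=[O:5])[C:1](c1ccccc1Cl)=[C:6]=[CH2:8]`. The step drawn here, read from left to right, is a [2,3] rearrangement of a propargyl sulfinate to an allenyl sulfone.

The reactant is an open chain with one sulfur centre and one alkyne, and no charges are drawn on any atom. S7 carries an ethyl group, a doubly bonded oxygen and the singly bonded O5, and it is drawn with a defined configuration. O5 links S7 to the methylene carbon C8. C8 is attached to C6, which is joined to C1 by the triple bond. C1 carries a phenyl ring, and the chlorine stands on the ring carbon next to the one bonded to C1. S7 and C1 are the two ends of the chain S7, O5, C8, C6, C1, and at the saddle point these reacting atoms form a ring of five atoms. Across that ring C1-S7 forms and C8-O5 breaks. O5-S7 rises to a double bond, C6-C8 rises to a double bond, and C1-C6 falls from a triple to a double bond. What is new in the product is an allene, C1, C6 and C8, that ends in a methylene at C8. C1 now bears the sulfur and the aryl ring, and S7 now bears two doubly bonded oxygens.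

Both barriers are electronic energies in the gas phase, counted from the reactant at its lowest located minimum, on geometries from B3LYP-D3(BJ)/def2-SVP. This step's barrier reads 35.7 kcal/mol at B3LYP-D3(BJ)/def2-SVP and 34.9 kcal/mol at ωB97M-V/def2-TZVP, a move by -0.8 kcal/mol. The moves of 85 steps computed alike in its class have the median -4.6 kcal/mol; between -6.4 kcal/mol and +0.5 kcal/mol fall eight of ten moves: this step lies inside that span. Here the allowance outweighs the class's median move, -4.6 kcal/mol; for a next step computed alike, put the ωB97M-V/def2-TZVP barrier at the B3LYP-D3(BJ)/def2-SVP barrier plus the class's median, allowance 5.1 kcal/mol: in the class itself that held for eight of ten or more of the steps. Left as they are, this step's two barriers are 0.8 kcal/mol apart; the sum with the median, 31.1 kcal/mol, is 3.8 kcal/mol off, within the allowance; on this step the median added makes the miss larger, not smaller. This step is not among the 85 steps counted.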